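`C[C:10](=[O:5])[C:9](C(F)(F)F)=[C:7]=[O:4].C[C:6]#[C:8]C`

Start with what stays put. The alkyne `CC#CC` is the partner in both reactions. The other partner keeps its frame too: C10 holds a methyl group and O5 and is bonded to C9, and C9 is double-bonded to C7, which carries O4. I write the reaction out for one member: `C[C:10](=[O:5])[C:9](C(F)(F)F)=[C:7]=[O:4].C[C:6]#[C:8]C>>C[c:10]1[o:5][c:6](C)[c:8](C)[c:7](=[O:4])[c:9]1C(F)(F)F`. Two bonds form, O5-C6 and C7-C8. The product `Cc1oc(C)c(C(F)(F)F)c(=O)c1C` holds a six-membered ring.

Now the one change. It is the group on C9. One member starts from `C[C:10](=[O:5])[C:9](=[C:7]=[O:4])C(F)(F)F`, with a trifluoromethyl group, and the other from `C[C:10](=[O:5])[C:9](=[C:7]=[O:4])C1OCCO1`, with a 1,3-dioxolan-2-yl group. I place that group carefully. C9 is an end of neither new bond. It stands next to C7, an end of C7-C8, and two bonds away from O5, an end of O5-C6.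

That leaves me three questions. Does the swap touch the barrier? Does it touch the way the two new bonds share the work? Does it touch where the step ends?

I settle the terms now: the level is ωB97M-V/def2-TZVP//B3LYP-D3(BJ)/def2-SVP in the gas phase and the energies are given in electronic energy, unless something else is named; a barrier is counted from the complex of the two partners. The barrier comes straight away: going from the 1,3-dioxolan-2-yl member to the trifluoromethyl member lowers the barrier in electronic energy above the complex of the two partners at ωB97M-V/def2-TZVP//B3LYP-D3(BJ)/def2-SVP in the gas phase by 4.1 kcal/mol, from 28.8 kcal/mol to 24.7 kcal/mol.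

On to the transition states, one member at a time. I need one definition here: by bond order is meant the Wiberg bond order in the IAO basis, by charge the IAO charge, at B3LYP-D3(BJ)/def2-SVP. C7 is the neighbour of C9. My starting bond is C7-C8, and then I set O5-C6 beside it. I begin with the trifluoromethyl member. At the transition state of the trifluoromethyl member, O5-C6 is less advanced than C7-C8. Now I put this pair of bonds to the 1,3-dioxolan-2-yl member. C7-C8 is further along than O5-C6 at the transition state of the 1,3-dioxolan-2-yl member.

Where on the path do these saddle points stand? The transition state is early in both members.

I line up the two members directly, bond by bond, then at the four atoms that form the new bonds. The two members are about the same in the share of its change in bond order that O5-C6 has made, the share of its change in bond order that C7-C8 has made, the charge on O5, the charge on C7, the charge on C6 and the charge on C8, all at the transition state.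

Where does the step end? The reaction energy in electronic energy between the minima at the two ends of the path at ωB97M-V/def2-TZVP//B3LYP-D3(BJ)/def2-SVP in the gas phase for the 1,3-dioxolan-2-yl member, -49.5 kcal/mol, and that for the trifluoromethyl member, -50.1 kcal/mol, are about the same.

I return to the barriers once again. The trifluoromethyl member shows a barrier of 20.2 kcal/mol in electronic energy above the complex of the two partners at B3LYP-D3(BJ)/def2-SVP in the gas phase for the trifluoromethyl member. The 1,3-dioxolan-2-yl member shows a barrier of 23.3 kcal/mol in electronic energy above the complex of the two partners at B3LYP-D3(BJ)/def2-SVP in the gas phase for the 1,3-dioxolan-2-yl member.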